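How high is the barrier for this step, and how far does the number differ from one level of theory to another?

Take the bonds that have to be made and broken in `Fc1ccc(C[C:7]#[CH:4])cc1.C[B:5](C)[Cl:2]>>C[B:5](C)/[CH:4]=[C:7](/Cc1ccc(F)cc1)[Cl:2]`: C4-B5 and C7-Cl2 form, and B5-Cl2 breaks. That makes two new bonds and one lost bond. Now read each atom in turn. C4 is the end carbon of the alkyne and carries its hydrogen on both sides of the arrow. C7 is the inner alkyne carbon, joined to the methylene group that leads to the fluorinated ring. B5 carries two methyl groups and Cl2 on the left. On the right it carries the same two methyl groups and C4, while Cl2 now stands on C7. C4-C7 is drawn as a triple bond on the left and as a double bond on the right.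

The step drawn here, read from left to right, is a haloboration of an alkyne, boron and the halogen adding to one side over four centres.

The saddle point and the minima on both sides were optimised at B3LYP-D3(BJ)/def2-SVP. Every other level here is a single point on those structures. Three questions are open. How high is the barrier at the geometry's own level? What does each single point give? And how large is each shift between them? Keep your eye on the name of the level that comes with each number.

Energies are given in electronic energy at B3LYP-D3(BJ)/def2-SVP in the gas phase and a barrier is counted from the separated molecules, unless something else is named. For the geometry's own level, the calculation has a barrier of 10.9 kcal/mol at B3LYP-D3(BJ)/def2-SVP in the gas phase, in electronic energy, above the separated molecules. The first of the single points carries a barrier of 13.9 kcal/mol at ωB97X-D/def2-SVP//B3LYP-D3(BJ)/def2-SVP in the gas phase, in electronic energy, above the separated molecules. The second single point brings a barrier of 16.8 kcal/mol at ωB97X-D/def2-TZVP//B3LYP-D3(BJ)/def2-SVP in the gas phase, in electronic energy, above the separated molecules. The third one comes out with a barrier of 16.0 kcal/mol at ωB97X-D/6-311+G(d,p)//B3LYP-D3(BJ)/def2-SVP in the gas phase, in electronic energy, above the separated molecules.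

Now the two ends of the step, taken in the same order of levels. The geometry's own level carries a reaction energy of -17.3 kcal/mol at B3LYP-D3(BJ)/def2-SVP in the gas phase, in electronic energy, between the separate, relaxed molecules of the two sides. The first single point has a reaction energy of -16.7 kcal/mol at ωB97X-D/def2-SVP//B3LYP-D3(BJ)/def2-SVP in the gas phase, in electronic energy, between the separate, relaxed molecules of the two sides. The second brings a reaction energy of -13.9 kcal/mol at ωB97X-D/def2-TZVP//B3LYP-D3(BJ)/def2-SVP in the gas phase, in electronic energy, between the separate, relaxed molecules of the two sides. The third stands at a reaction energy of -14.0 kcal/mol at ωB97X-D/6-311+G(d,p)//B3LYP-D3(BJ)/def2-SVP in the gas phase, in electronic energy, between the separate, relaxed molecules of the two sides.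

That leaves the last question, so return to the barrier and set each single point against the level of the geometry, again in the same order. From B3LYP-D3(BJ)/def2-SVP to ωB97X-D/def2-SVP//B3LYP-D3(BJ)/def2-SVP the barrier, counted from the separated molecules, rises by 3.0 kcal/mol; both barriers are in electronic energy in the gas phase. For the second single point, from B3LYP-D3(BJ)/def2-SVP to ωB97X-D/def2-TZVP//B3LYP-D3(BJ)/def2-SVP the barrier, counted from the separated molecules, rises by 5.9 kcal/mol; both barriers are in electronic energy in the gas phase. For the third, from B3LYP-D3(BJ)/def2-SVP to ωB97X-D/6-311+G(d,p)//B3LYP-D3(BJ)/def2-SVP the barrier, counted from the separated molecules, rises by 5.1 kcal/mol; both barriers are in electronic energy in the gas phase.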